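`C[C:9]([O:7][C@H:6](c1ccco1)[CH:4]=[CH2:3])=[CH2:5]>>C[C:9](=[O:7])[CH2:5][CH2:3]/[CH:4]=[CH:6]/c1ccco1`

`C[C:9]([O:7][C@H:6](c1ccccn1)[CH:4]=[CH2:3])=[CH2:5]>>C[C:9](=[O:7])[CH2:5][CH2:3]/[CH:4]=[CH:6]/c1ccccn1`

The pair shown is made of two reactions of a single class: from left to right as drawn, a Claisen-type [3,3]-sigmatropic rearrangement of an allyl vinyl or allyl aryl ether, sulfide or amine each time.

One ring is swapped, and that is the single change between the two structures: the 2-furyl member carries a furan ring, joined through the carbon next to its oxygen, and the 2-pyridyl member carries a pyridine ring, joined through the carbon next to its nitrogen. The left-hand side of each reaction is an open-chain ether. O7 links C6 to C9; C6 also bears a vinyl group made of C4 and C3, and C9 bears a methyl group and a methylene end, C5. The right-hand side of each reaction is an open-chain methyl ketone with C9 as its carbonyl carbon, and a chain runs from C9 through C5, C3 and C4 to C6. Reading across, C5-C3 is the new bond and O7-C6 breaks. C9-O7 rises to a double bond, and so does C6-C4. C5-C9 drops to a single bond, and so does C4-C3. The swapped ring sits directly on C6 on both sides: on the left-hand side C6 is the carbon whose bond to O7 breaks, and on the right-hand side C6 is one end of the double bond to C4.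

A difference of 1.0 kcal/mol or less is too close to call; above that, the lower reaction energy is the more negative or less positive one; either member's reaction energy is a difference between the reactant and the product, each at its lowest located minimum: right-hand side less left-hand side; the level B3LYP-D3(BJ)/def2-SVP and the gas phase are common to the four reaction energies; structures are not part of the comparison: reactants and products are those of B3LYP-D3(BJ)/def2-SVP, and so are the harmonic frequencies; the zero-point-corrected energy of a molecule is its electronic energy together with what its harmonic vibrations hold at absolute zero.

For the reaction energy in electronic energy the calculation returns -27.4 kcal/mol for the 2-furyl member and -23.3 kcal/mol for the 2-pyridyl member; the difference comes to 4.1 kcal/mol, and the lower value belongs to the 2-furyl member.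

In the zero-point-corrected energy, -27.1 kcal/mol is computed as the reaction energy of the 2-furyl member, -23.0 kcal/mol as that of the 2-pyridyl member: the 2-furyl member is lower in reaction energy by 4.1 kcal/mol.

On paper, the 2-pyridyl member's reaction forwards and the 2-furyl member's backwards add up to an exchange, whose energy is the 2-pyridyl member's reaction energy less the 2-furyl member's.

The shifts from electronic energy to the zero-point-corrected energy are +0.3 kcal/mol (the 2-furyl member) and +0.3 kcal/mol (the 2-pyridyl member): the difference stays at +4.1 kcal/mol, the same to the tenth.

The count for this class covers 1,477 pairs built from 1,515 reactions: this change of the kind of energy shifts a reaction energy by 0.4 kcal/mol and the difference within a pair by 0.2 kcal/mol, median sizes; in eight pairs out of ten the difference changes by at most 0.4 kcal/mol; of 1,083 pairs with a lower member in electronic energy, that member is still the lower in the zero-point-corrected energy in 1,047, the other one in none, and the call is too close in 36; this pair is part of that count.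

Given a further pair from this class, the difference in the zero-point-corrected energy can be put equal to the one in electronic energy, a rule that is off by 0.4 kcal/mol or less eight times out of ten; the ranking is kept in 1,047 of 1,083 ranked pairs; the 0.2 kcal/mol of a difference compares with 0.4 kcal/mol for a reaction energy on its own: at least double; whether the harmonic treatment is right in itself, these counts do not say.

In this pair the difference is the same to the tenth at both settings, within the rule's 0.4 kcal/mol; in electronic energy as in the zero-point-corrected energy, the lower reaction energy belongs to the 2-furyl member.

How often such an estimate holds was counted on some computed cases of the class; for further cases it may hold less often.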